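`CC[C:2](C(=O)OC)=[N+:5]=[N-:9].c1cc([C:6]#[CH:8])ccn1`

When the group on C6 of the alkyne changes, which other quantity changes along with the barrier of the cycloaddition?

What do all six members share? Take the 4-pyridyl member as drawn: `CC[C:2](C(=O)OC)=[N+:5]=[N-:9].c1cc([C:6]#[CH:8])ccn1>>CC[C@:2]1(C(=O)OC)[N:5]=[N:9][CH:8]=[C:6]1c1ccncc1`. Two bonds form, C2-C6 and N9-C8, and they close a ring of five atoms: C2, N5, N9, C8 and C6. In the drawing, C2-N5 drops to a single bond, and C6-C8 goes from a triple bond to a double bond. The diazo partner is the same throughout, `CC[C:2](=[N+:5]=[N-:9])C(=O)OC`, with an ethyl group and a methyl ester group on C2. The ring that closes appears in this member's product, `CC[C@:2]1(C(=O)OC)[N:5]=[N:9][CH:8]=[C:6]1c1ccncc1`, where C2 holds both of those groups.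

What differs, and where does it sit? The alkynes are `[CH:8]#[C:6]c1ccncc1`, `[CH:8]#[C:6]C(F)F`, `[CH:8]#[C:6]c1ccco1`, `[CH:8]#[C:6]c1ncco1`, `[CH:8]#[C:6]c1ccoc1` and `[CH:8]#[C:6]C1OCCO1`. In each of them C8 carries a hydrogen, and the varied group is bonded directly to C6, one of the two carbons that receive a new bond. The members fall into two groups by the atom attached to C6. In the difluoromethyl, 2-furyl, oxazol-2-yl and 1,3-dioxolan-2-yl members, that atom also carries oxygen, nitrogen or fluorine. In the 4-pyridyl and 3-furyl members, it has carbon neighbours alone.

How high are the barriers? The level is ωB97M-V/def2-TZVP//B3LYP-D3(BJ)/def2-SVP in the gas phase, the energies are given in electronic energy and a barrier is counted from the complex of the two partners, unless something else is named. For the first pair of alkynes, the barrier in electronic energy above the complex of the two partners at ωB97M-V/def2-TZVP//B3LYP-D3(BJ)/def2-SVP in the gas phase for the difluoromethyl member, 20.2 kcal/mol, is lower than that for the 4-pyridyl member, 24.2 kcal/mol. Turning to the 2-furyl and oxazol-2-yl alkynes, the barrier in electronic energy above the complex of the two partners at ωB97M-V/def2-TZVP//B3LYP-D3(BJ)/def2-SVP in the gas phase for the 2-furyl member, 23.4 kcal/mol, is higher than that for the oxazol-2-yl member, 21.4 kcal/mol. The last pair brings in the 3-furyl and 1,3-dioxolan-2-yl alkynes: the barrier in electronic energy above the complex of the two partners at ωB97M-V/def2-TZVP//B3LYP-D3(BJ)/def2-SVP in the gas phase for the 1,3-dioxolan-2-yl member, 21.1 kcal/mol, is lower than that for the 3-furyl member, 25.0 kcal/mol. The six barriers cover a range of 4.8 kcal/mol between the lowest and the highest value of the barrier in electronic energy above the complex of the two partners at ωB97M-V/def2-TZVP//B3LYP-D3(BJ)/def2-SVP in the gas phase in the series.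

Now the reaction energies. In rising order of the reaction energy in electronic energy between the minima at the two ends of the path at ωB97M-V/def2-TZVP//B3LYP-D3(BJ)/def2-SVP in the gas phase: the oxazol-2-yl member, -46.5 kcal/mol, and the difluoromethyl member, -46.2 kcal/mol, and the 1,3-dioxolan-2-yl member, -45.8 kcal/mol, about the same; the 3-furyl member, -44.6 kcal/mol, and the 2-furyl member, -44.3 kcal/mol, about the same; the 4-pyridyl member, -41.6 kcal/mol. Does the reaction energy go along with the barrier here? Among the six members, in every pair that differs in both, the lower barrier in electronic energy above the complex of the two partners at ωB97M-V/def2-TZVP//B3LYP-D3(BJ)/def2-SVP in the gas phase goes with the lower reaction energy between the minima at the two ends of the path; in two further pairs the barrier differs though the reaction energy does not.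

The C2-C6 distance at the transition state is the next quantity. In rising order of the length of C2-C6 at the transition state: the 1,3-dioxolan-2-yl member, 2.27 Å, and the difluoromethyl member, 2.28 Å, and the oxazol-2-yl member, 2.30 Å, about the same; the 2-furyl member, 2.34 Å, and the 3-furyl member, 2.34 Å, and the 4-pyridyl member, 2.34 Å, about the same. Does this distance go along with the barrier here? Among the six members, in every pair that differs in both, the lower barrier in electronic energy above the complex of the two partners at ωB97M-V/def2-TZVP//B3LYP-D3(BJ)/def2-SVP in the gas phase goes with the shorter C2-C6 distance at the transition state; in two further pairs the barrier differs though that distance does not.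

Charges come next. By bond order is meant the Wiberg bond order in the IAO basis, by charge the IAO charge, at B3LYP-D3(BJ)/def2-SVP. How far has each path come at its saddle point? The transition state is early in all six members.

What charge does C6 carry at that point? The calculation finds -0.08 e on C6 at the transition state of the oxazol-2-yl member, -0.11 e on C6 at the transition state of the difluoromethyl member and -0.10 e on C6 at the transition state of the 1,3-dioxolan-2-yl member. The remaining three members show -0.08 e on C6 at the transition state of the 2-furyl member, -0.05 e on C6 at the transition state of the 3-furyl member and -0.06 e on C6 at the transition state of the 4-pyridyl member. Does the charge on C6 go along with the barrier here? Among the six members, in every pair that differs in both, the lower barrier in electronic energy above the complex of the two partners at ωB97M-V/def2-TZVP//B3LYP-D3(BJ)/def2-SVP in the gas phase goes with the more negative charge on C6 at the transition state; in three further pairs the barrier differs though that charge does not.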